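Start with the groups on the reacting atoms, as you can read them off the drawing: `[CH:6]#[N+:4][NH-:7].C[C:3]([N+](=O)[O-])=[CH2:8]>>C[C@@:3]1([N+](=O)[O-])[NH:7][N:4]=[CH:6][CH2:8]1`.

As drawn, from left to right, this step is a 1,3-dipolar cycloaddition of a nitrile imine to an alkene.

What sits where? In the alkene `[CH2:8]=[C:3](C)[N+](=O)[O-]`, C3 carries a methyl group and a nitro group, and C8, the other carbon of the double bond, is a bare methylene end. In the nitrile imine `[CH:6]#[N+:4][NH-:7]`, the chain runs C6, N4, N7: C6 carries one hydrogen and a triple bond to N4, N4 bears the positive charge, and N7 bears one hydrogen and the negative charge. And on the right? You find one molecule, `C[C@:3]1([N+](=O)[O-])[CH2:8][CH:6]=[N:4][NH:7]1`, a ring of five atoms, with N4 and N7 free of formal charge and C3 drawn as a stereocentre. Which bonds are new? C6-C8 forms at one end of the chain, and N7-C3 forms at the other. Which are gone? No bond is drawn as broken outright: C8-C3 drops to a single bond, and C6-N4 drops to a double bond.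

The class is one in which two molecules become one; everything here is at B3LYP-D3(BJ)/def2-SVP in the gas phase, the geometries and harmonic frequencies too; both reaction energies are taken between the separate, relaxed molecules of the two sides, the reactant side's energy being taken off the product side's; 298.15 K, every species an ideal gas at 1 atm. The electronic reaction energy of this step, -68.1 kcal/mol, becomes -49.5 kcal/mol in free energy: the correction amounts to +18.6 kcal/mol. Two molecules end as one, so free motion has turned into vibration: the entropy term alone comes to +14.4 kcal/mol; zero-point energy and thermal enthalpy make up the other +4.2 kcal/mol of the correction. Over all 22,021 computed steps in which two molecules become one, whatever their class, none larger than 28 non-hydrogen atoms, the corrections have their median at +18.1 kcal/mol; +16.1 kcal/mol to +19.7 kcal/mol holds four in five; for a similar step of a class not counted here: add 18.1 kcal/mol to its electronic reaction energy; margin 2.0 kcal/mol. That count is mostly of cycloadditions, though, and a whole class of any kind can lie outside its margin, often at about 15 kcal/mol. Counting this class alone, 324 steps give a median correction of +19.0 kcal/mol, four in five between +18.1 kcal/mol and +20.4 kcal/mol; this step's own correction lies inside that range. With the class known, add 19.0 kcal/mol to a further step's electronic reaction energy to get the one in free energy, with a margin of 1.4 kcal/mol, that range's farthest reach from its median; it is the correction's spread that the margin measures: how accurate the reaction energy is at this level is another matter. Here the rule by the count of molecules yields -50.0 kcal/mol and the calculation -49.5 kcal/mol: a gap of 0.5 kcal/mol, inside that rule's margin of 2.0 kcal/mol. With the class's median instead, -68.1 kcal/mol plus 19.0 kcal/mol makes -49.1 kcal/mol, 0.4 kcal/mol away from the computed -49.5 kcal/mol, inside the class's margin of 1.4 kcal/mol; on this step the class's rule is the closer of the two.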